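The reactant is a cyclobutane ring fused to an epoxide, with a hydroxyl group on the ring carbon next to the fusion; the product is an open chain with an aldehyde at one end and the epoxide at the other: `C1[C@H]2O[C@H:7]2[C@H:2]1[OH:3]>>C([C@H]1O[CH2:7]1)[CH:2]=[O:3]`. As drawn, O3-H3 breaks, C2-C7 breaks and C7-H3 forms, which opens the four-membered carbon ring while the epoxide stays.

In e, and in the order reactant end of the path, transition state, product end, the named atoms bear these IAO charges, at B3LYP-D3(BJ)/def2-SVP: H3 0.34, 0.37, 0.13; O3 -0.52, -0.59, -0.36; C2 0.10, 0.27, 0.28; C7 0.03, -0.18, -0.07. C7 is the epoxide carbon at the ring fusion that is bonded to the carbinol carbon, and C7 is more negative at the transition state than at either end of the path: by 0.21 e than at the reactant end, by 0.11 e than at the product end. C2 is that carbinol carbon, bearing the hydroxyl oxygen O3 in the reactant and standing as the aldehyde carbon in the product; among the named atoms C2 has become more positive by 0.17 e on the way to the transition state, more than any other.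

Bond by bond, the Wiberg order (IAO basis, at B3LYP-D3(BJ)/def2-SVP) at the reactant end of the path, the transition state, the product end: C7-H3 0.00, 0.27, 0.94; O3-H3 0.85, 0.31, 0.00; C2-C7 0.96, 0.39, 0.00; O3-C2 1.01, 1.19, 1.95. H3 is the hydroxyl hydrogen, which ends on the epoxide carbon, and the reacting atoms form a ring of four at the transition state; at the transition state O3-H3, which breaks, has gone through 63% of its change in bond order, the most among the bonds that form or break, and C7-H3, which forms, through 28%, the least. Over the bonds that form or break (C7-H3, O3-H3 and C2-C7), and not over those that only change their order, the synchronicity at the transition state comes to 0.78; at 1 all of them would have gone through the same share of their change in bond order. Added up over the changing bonds that end at one atom, the Wiberg orders at the reactant end of the path, at the transition state and at the product end come to: C7 (C7-H3 and C2-C7): 0.96, 0.66, 0.94, lowest at the transition state; C2 (C2-C7 and O3-C2): 1.97, 1.58, 1.95, lowest at the transition state. Of every 100 named atoms, in the steps computed for this set as this one was, that have two or more changing bonds and are more negative at the transition state than at either end of the path, the sum of these bonds' orders is lowest at the transition state, by 0.10 or more against both ends, in 95, neither lowest nor highest by that much in 5, and highest in 0; C7 is one of the 95 with the lowest sum at the transition state. For this passage of the hydroxyl hydrogen to the epoxide carbon with opening of the cyclobutane, the calculation gives a barrier in electronic energy above the minimum at the reactant end of the path at ωB97M-V/def2-TZVP//B3LYP-D3(BJ)/def2-SVP in the gas phase that comes to 77.3 kcal/mol.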